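Student: When this methoxy-bearing furan meets nitrosomethane, what changes in the structures, and how high is the barrier?

Tutor: Begin with what sits at the reacting atoms in the step as drawn: `CO[c:1]1[cH:8][cH:2]o[cH:9]1.C[N:7]=[O:4]>>CO[C:1]1=[CH:8][C@H:2]2O[C@@H:9]1[O:4][N:7]2C`. As drawn, from left to right, this step is a hetero-Diels-Alder reaction of a diene with a heterodienophile. The diene is the furan `CO[c:1]1[cH:8][cH:2]o[cH:9]1`, and the heterodienophile is nitrosomethane `C[N:7]=[O:4]`. In the furan ring, the oxygen joins C2 and C9, and each of these two carbons bears one hydrogen. C9 stands next to C1, which carries the methoxy group, while C2 stands next to C8, which bears a hydrogen. In nitrosomethane, N7 carries the methyl group and is double-bonded to O4. Within the furan ring, C2-C8 and C1-C9 each drop to a single bond, and C8-C1 rises to a double bond. N7-O4 drops to a single bond. Two new bonds, C2-N7 and C9-O4, make the product `CO[C:1]1=[CH:8][C@H:2]2O[C@@H:9]1[O:4][N:7]2C`, in which C2 and C9 are each bonded to the ring oxygen and to one atom of the methyl-bearing nitrogen-oxygen link.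

In this class two molecules meet at the saddle point; level, geometries and harmonic frequencies: B3LYP-D3(BJ)/def2-SVP, gas phase; both barriers count from the separated molecules. No vibration is ever at rest; what all of them keep at absolute zero is the zero-point energy, and its change enters the barrier. In electronic energy the barrier is 14.0 kcal/mol, with zero-point energy 16.3 kcal/mol: this step's correction comes to +2.3 kcal/mol. Over 630 counted steps of the class: a median correction of +2.0 kcal/mol, +1.4 kcal/mol to +2.5 kcal/mol for four in five; this step's correction lies inside that range. With 2.0 kcal/mol added, the electronic barrier met the barrier with zero-point energy within 0.6 kcal/mol in at least four of five counted steps; the same serves for a further step of the class. Here: 14.0 kcal/mol plus 2.0 kcal/mol makes 16.0 kcal/mol, against 16.3 kcal/mol computed: 0.3 kcal/mol apart, inside the margin.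

How often such an estimate holds was counted on some computed cases of the class; for further cases it may hold less often.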